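`O=C(C(F)(F)F)[C@@H:11]1[CH2:2][C@@H:10]2[CH:8]=[CH:4][C@H:1]1[CH:7]=[CH:5]2>>O=C(C(F)(F)F)[CH:11]=[CH2:2].[cH:10]1[cH:8][cH:4][cH:1][cH:7][cH:5]1`

`CCC[C@H:11]1[CH2:2][C@H:10]2[CH:8]=[CH:4][C@@H:1]1[CH:7]=[CH:5]2>>CCC[CH:11]=[CH2:2].[cH:10]1[cH:8][cH:4][cH:1][cH:7][cH:5]1`

One class holds both reactions shown: taken from left to right as drawn, either one is a retro-Diels-Alder loss of an alkene from a bicyclooctadiene to an arene.

The single change between the two structures is the group on C11: the trifluoroacetyl member carries a trifluoroacetyl group there, joined through its carbonyl carbon, and the propyl member a propyl group, joined through its methylene end. On the left-hand side of each reaction stands one molecule, a bicyclooctadiene: the bridgeheads C10 and C1 are linked by three bridges, the two-carbon unit C11-C2 and the two alkene units C8-C4 and C7-C5. On the right-hand side stand two molecules, an alkene and an arene. In both members the bonds C10-C2 and C1-C11 break. C11-C2 rises to a double bond, and this is the double bond of the alkene on the right-hand side. The six carbons C10, C8, C4, C1, C7 and C5 make up the arene ring, which bears hydrogen alone: C10-C8, C10-C5, C4-C1 and C1-C7, drawn single on the left, gain double-bond character, and C8-C4 and C7-C5, drawn double on the left, become ring bonds of the arene. The changed group stands directly on C11, an atom whose bonds change: on the left on the ring carbon bonded to C1 and C2, on the right on the alkene carbon bonded to C2.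

The same structures, those optimised at B3LYP-D3(BJ)/def2-SVP, are used at both levels; a difference of 1.0 kcal/mol or less is too close to call; above that, the lower reaction energy is the more negative or less positive one; only the level changes; the reaction energies stay electronic and in the gas phase; both reaction energies are defined alike: the difference between the separate, relaxed molecules of the two sides, with the left-hand side subtracted.

Taken at B3LYP-D3(BJ)/def2-SVP, the reaction energy is -5.1 kcal/mol in the trifluoroacetyl member's case and -6.3 kcal/mol in the propyl member's, so that the propyl member lies 1.2 kcal/mol lower.

At B3LYP-D3(BJ)/def2-TZVP the trifluoroacetyl member shows a reaction energy of -12.2 kcal/mol, the propyl member one of -12.4 kcal/mol; neither is named as the lower, since 0.2 kcal/mol is too close to call.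

The difference, the propyl member's reaction energy less the trifluoroacetyl member's, is what a formal exchange would cost or give: the propyl member's reaction forwards together with the trifluoroacetyl member's backwards.

Between B3LYP-D3(BJ)/def2-SVP and B3LYP-D3(BJ)/def2-TZVP the shifts in reaction energy are -7.1 kcal/mol for the trifluoroacetyl member, -6.1 kcal/mol for the propyl member; the difference was -1.2 kcal/mol and becomes -0.2 kcal/mol: a change of 1.0 kcal/mol.

From 110 reactions of this class 130 pairs were formed and counted: the median sizes are 6.1 kcal/mol for the shift of a reaction energy and 0.3 kcal/mol for the change of a difference; in eight pairs out of ten the change stays at 0.8 kcal/mol or less; ranking is possible at B3LYP-D3(BJ)/def2-SVP for 70 pairs: at B3LYP-D3(BJ)/def2-TZVP the ranking comes out the same in 58, opposite in none, too close to call in 12; the pairs counted for the class include this pair.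

Looking ahead to the next pair of this class, the difference at B3LYP-D3(BJ)/def2-SVP serves as the estimate at B3LYP-D3(BJ)/def2-TZVP, to within 0.8 kcal/mol eight times out of ten; of the 70 ranked pairs the ranking survives in 58; a difference changes by 0.3 kcal/mol in the median, a reaction energy on its own shifts by 6.1 kcal/mol: at least twice as much; whether either level is right in itself, these counts do not say.

Carried over unchanged, this pair's difference would be off by 1.0 kcal/mol, outside the 0.8 kcal/mol allowed; and a ranking is possible at B3LYP-D3(BJ)/def2-SVP (the propyl member lower) but not at B3LYP-D3(BJ)/def2-TZVP.

How often such an estimate holds was counted on some computed cases of the class; for further cases it may hold less often.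

The reaction energies are better taken from ωB97M-V/def2-TZVP, which on the same geometries gives -0.7 kcal/mol for the trifluoroacetyl member and -1.6 kcal/mol for the propyl member.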